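Notes to self, starting with the groups at the reacting atoms, straight off the drawing: `FC(F)(F)c1ccc([C:4]#[CH:3])cc1.C[S:2][OH:7]>>C[S@:2](/[CH:3]=[CH:4]/c1ccc(C(F)(F)F)cc1)=[O:7]`.

The step drawn here, read from left to right, is a syn addition of a sulfenic acid to an alkyne over five centres, giving the vinyl sulfoxide.

C3 is the alkyne end and carries its own hydrogen. C4 is the other alkyne carbon, and it bears the benzene ring, with a trifluoromethyl group at the para position of that ring. The second molecule on the left has a methyl group on S2, then O7 on S2, then H7 on O7, so S2 has two neighbours there and O7 is the one carrying the hydrogen.

On the right there is one molecule. S2 has three neighbours: the methyl carbon, C3 and O7. The sulfur-oxygen link, drawn single on the left, is drawn double here. The drawing also marks S2 as a stereocentre and gives one configuration.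

Two bonds are new. C3-S2 forms between the sulfur and the alkyne end, and C4-H7 forms at the carbon bearing the ring. One bond is gone: O7-H7 breaks, and H7 passes from O7 to C4. That leaves O7 bonded to S2 alone. C4-C3, a triple bond on the left, drops to a double bond on the right. C3 ends up with S2 and its own hydrogen, C4 with the ring and the former H7. Across C4-C3, the drawing puts the sulfur and the ring on opposite sides, trans to each other.

The geometries come from B3LYP-D3(BJ)/def2-SVP and stay the same at both levels; the comparison is of electronic energies in the gas phase; by reaction energy is meant the difference between the separate, relaxed molecules of the two sides.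

From M06-2X/def2-TZVP to ωB97M-V/def2-TZVP this step's reaction energy goes from -28.4 kcal/mol to -31.2 kcal/mol; that is a shift of -2.8 kcal/mol.

In this class, with 289 steps counted, the median shift is -2.9 kcal/mol, with eight of ten between -3.4 kcal/mol and -2.6 kcal/mol; this step is among those counted and lies inside that span.

Given a further step of the class, the class's rule gives its reaction energy at ωB97M-V/def2-TZVP as the one at M06-2X/def2-TZVP less 2.9 kcal/mol; the margin is 0.5 kcal/mol, as far as that span reaches from the median; such a margin covers the move from one level to the other and says nothing of the error left at the second.

Applied to this step, the rule turns -28.4 kcal/mol into -31.3 kcal/mol (less 2.9 kcal/mol); the calculation at ωB97M-V/def2-TZVP has -31.2 kcal/mol; 0.1 kcal/mol apart, inside the margin.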